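On seeing `[BH3-:9][NH3+:4].c1cncc([C:1](C2CC2)=[O:3])c1>>[BH2:9][NH2:4].c1cncc([C@H:1](C2CC2)[OH:3])c1`, the forecaster thought of polarity: the hydrogen on boron should be hydridic, and the carbonyl carbon C1 should be the electrophilic end.

As drawn, from left to right, this step is a transfer of two hydrogens from an amine borane to a carbonyl group. Partner A is `[BH3-:9][NH3+:4]`, which bears N4, H4, H9 and B9, and partner B is `[O:3]=[C:1](c1cccnc1)C1CC1`, which bears C1 and O3.

Before we follow that thought any further, let us read the drawing on our board. In partner A, B9 carries H9, N4 carries H4, and the two heavy atoms are joined by B9-N4, with a formal negative charge on boron and a formal positive charge on nitrogen. In partner B, C1 bears O3, a pyridine ring and a cyclopropyl ring. Going across the arrow, H9-C1 and H4-O3 form, B9-H9 and H4-N4 break, and C1-O3 drops to a single bond.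

Now back to the forecaster. The forecaster reasoned that the transfer of H9 to C1 would drive the process and would be advanced at the saddle point. H4-N4 was thought to be strong and only weakly acidic. The forecaster argued that O3 would become appreciably basic only once negative charge had built up on it. The forecaster concluded that the transfer of H4 would trail and that H4-N4 would be stretched only slightly at the saddle point. For H9-C1 the forecaster guessed a distance somewhere between a nonbonded contact and a formed bond. On the height of the climb, the forecaster reasoned that the pyridine ring would make C1 more receptive and would lower the barrier somewhat. It reasoned that the cyclopropyl group would nudge the barrier back up a little. The forecaster concluded that the saddle point as a whole would be central, with the H9 transfer advanced and the H4 transfer just beginning.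

Now we open the calculation and take the questions one at a time. The level is ωB97M-V/def2-TZVP//B3LYP-D3(BJ)/def2-SVP in the gas phase and the energies are given in electronic energy, unless something else is named; a barrier is counted from the separated molecules. We begin with the frontier orbitals of the two partners as they face each other. The gap from the HOMO of partner B to the LUMO of partner A at B3LYP-D3(BJ)/def2-SVP, 7.0 eV, is larger than the gap from the HOMO of partner A to the LUMO of partner B at B3LYP-D3(BJ)/def2-SVP, 5.4 eV. Next we look at the two ends of the step, which are separated by a -16.8 kcal/mol reaction energy in electronic energy between the separate, relaxed molecules of the two sides at ωB97M-V/def2-TZVP//B3LYP-D3(BJ)/def2-SVP in the gas phase. Then we ask what it costs to bring the partners into position and what they get back from each other. The 23.1 kcal/mol of electronic energy to distort partner A, the 17.2 kcal/mol of electronic energy to distort partner B and the electronic interaction energy of -36.9 kcal/mol between them add up to the barrier of 3.4 kcal/mol in electronic energy above the separated molecules at B3LYP-D3(BJ)/def2-SVP in the gas phase. We write the climb on the board as a barrier of 8.8 kcal/mol in electronic energy above the separated molecules at ωB97M-V/def2-TZVP//B3LYP-D3(BJ)/def2-SVP in the gas phase. The blind forecast of 24.0 kcal/mol for the barrier in electronic energy above the separated molecules at ωB97M-V/def2-TZVP//B3LYP-D3(BJ)/def2-SVP in the gas phase lies 15.2 kcal/mol over the calculated value.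

Now we go to the saddle point and walk along the bonds, starting with the hydrogen that leaves boron. On the boron side, the path opens with B9-H9 measuring 1.23 Å at the reactant end of the path and comes to B9-H9 measuring 1.37 Å at the transition state. Across the gap to carbon, the optimised structure has H9-C1 measuring 1.39 Å. The forecast of 1.45 Å for H9-C1 is 0.06 Å longer than the calculated value and counts as a hit. From there the path runs on to H9-C1 measuring 1.11 Å at the product end of the path.

Now the hydrogen that leaves nitrogen. The path opens with H4-N4 measuring 1.03 Å at the reactant end of the path and comes to H4-N4 measuring 1.17 Å at the transition state. The forecast of 1.08 Å for H4-N4 is 0.09 Å shorter than the calculated value and counts as a hit. On the oxygen side we have H4-O3 measuring 1.33 Å, and the path ends at H4-O3 measuring 0.97 Å at the product end of the path.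

For four different bonds we want one common scale. The charges are IAO charges and the bond orders are of Wiberg's kind, in the IAO basis, at B3LYP-D3(BJ)/def2-SVP. We start with the pair around H9. B9-H9 has covered 48% of the way to its product bond order at the transition state, and H9-C1 has covered 45% of the way to its product bond order. B9-H9 and H9-C1 are about equally far along at the transition state. Now the pair around H4. H4-N4 has covered 33% of the way to its product bond order at the transition state, and H4-O3 has covered 34% of the way to its product bond order. At the transition state, H4-O3 and H4-N4 are about equally far along, and along the path H4-O3 and H4-N4 change together. For the bonds between the heavy atoms, the calculation has C1-O3 with a bond order of 1.31 at the transition state and B9-N4 with a bond order of 0.93. How many stages does the path have? The path has a single stage. We step back from the single bonds. The four forming and breaking bonds have made 40% of their change in bond order on average at the transition state. On the character of the saddle point, the blind forecast that the transition state would be central does not hold: this is an early transition state.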